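Here is what the forecaster could see: the structures, the bonds that change, the level and the medium. Any number from the calculation lay out of its sight. You start from the same place, so look at the reaction as drawn: `C[S@@+:8]([CH2-:5])[CH2:1][CH2:6]c1ccc(C(F)(F)F)cc1>>C[S:8][CH3:5].FC(F)(F)c1ccc([CH:6]=[CH2:1])cc1`.

What can you read off the left side? S8 carries a positive formal charge, and C5, bonded directly to it, carries a negative one. S8 also holds a methyl group and C1. C1 is joined to C6, and C6 bears H6 and the aryl ring with its trifluoromethyl group. Now the right side: two neutral molecules, the sulfide `C[S:8][CH3:5]` and the alkene `[CH2:1]=[CH:6]c1ccc(C(F)(F)F)cc1`. Which bonds have to change? H6-C5 forms, H6-C6 breaks, C1-S8 breaks, and C6-C1 rises to a double bond.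

The step drawn here, read from left to right, is an alpha',beta elimination of a free sulfonium ylide over five centres, the ylide carbon taking the beta hydrogen, giving an alkene and a sulfide.

Now put yourself in the forecaster's place. The forecaster reasoned that C5 would act as an internal base and take H6 from C6. It pictured a compact cyclic arrangement of S8, C5, H6, C6 and C1. The forecaster argued that the trifluoromethyl group on the ring would make H6 acidic. It thought that the positive sulfur would make C1-S8 a good leaving bond. The forecaster reasoned that stretching C1-S8 during the transfer would still hold the barrier up. And where would the hydrogen sit at the top of the climb? It expected H6 to stand between the two carbons, somewhat closer to C6, the carbon it is leaving. The forecaster concluded that the transition state would stand near the centre of the path.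

So let us turn to the calculation. What follows is electronic energy at ωB97M-V/def2-TZVP on geometries from B3LYP-D3(BJ)/def2-SVP in the gas phase wherever nothing else is named, with each barrier counted from the minimum at the reactant end of the path.

How high is the climb? The calculation gives a barrier of 16.3 kcal/mol in electronic energy above the minimum at the reactant end of the path at ωB97M-V/def2-TZVP//B3LYP-D3(BJ)/def2-SVP in the gas phase. The blind forecast of 21.0 kcal/mol for the barrier in electronic energy above the minimum at the reactant end of the path at ωB97M-V/def2-TZVP//B3LYP-D3(BJ)/def2-SVP in the gas phase came out 4.7 kcal/mol too high.

And how far apart do the two ends of the path lie? Here you have a reaction energy of -32.9 kcal/mol in electronic energy between the minima at the two ends of the path at ωB97M-V/def2-TZVP//B3LYP-D3(BJ)/def2-SVP in the gas phase.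

Let us go to the geometry, bond by bond. Take the bond that H6 leaves. The optimised structures have H6-C6 at 1.10 Å at the reactant end of the path and H6-C6 at 1.25 Å at the transition state. The forecast of 1.32 Å for H6-C6 came out 0.07 Å too long, which counts as a hit.

What about the bond that forms? For this one the path holds H6-C5 at 1.10 Å at the product end of the path and H6-C5 at 1.65 Å at the transition state. The forecast of 1.50 Å for H6-C5 came out 0.15 Å too short.

The bond to sulfur comes next, with C1-S8 at 1.86 Å at the reactant end of the path and C1-S8 at 2.21 Å at the transition state.

Lengths alone leave you with one question: how far has each bond come? For that you need a further measure. By bond order is meant the Wiberg bond order in the IAO basis, by charge the IAO charge, at B3LYP-D3(BJ)/def2-SVP.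

Look at the atoms at the two ends of the ylide bond. In the calculation you meet C5 with a charge of -0.83 e at the reactant end of the path and C5 with a charge of -0.65 e at the transition state. Its neighbour shows S8 with a charge of 0.74 e at the reactant end of the path and S8 with a charge of 0.52 e at the transition state.

Now the bonds themselves. At the top of the climb you find an H6-C5 bond order of 0.30, an H6-C6 bond order of 0.62 and a C1-S8 bond order of 0.52. Beside them stands a C6-C1 bond order of 1.20.

How far is that along the way? H6-C5 has covered 31% of the way to its product bond order, and H6-C6 has covered 33% of the way to its product bond order. For the bond to sulfur, C1-S8 has covered 39% of the way to its product bond order. At the transition state, H6-C6 and H6-C5 are about equally far along. On average the three forming and breaking bonds stand at 34% of their change in bond order at the transition state.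

So where on the path does this transition state stand? The blind forecast that the transition state would be central does not hold: this is an early transition state.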